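On seeing `C=[C:6]1[N:7](C)[N:9]=[C:3](N)[N:5]1N`, the forecaster thought of a ring coming apart in a single event. What do the drawn structures themselves say? The ring has five atoms. N5-C3 breaks and N7-C6 breaks, and two open fragments are left: `C/[N:7]=[N:9]/[C-:3]=[NH2+]`, which keeps C3, N9 and N7, and `C=[C:6]=[N:5]N`, which keeps C6 and N5. No hydrogen changes its place, and the methylene group stays on C6.

What would have to be known to put a height on this step? The forecaster reasoned that two single bonds are traded for multiple bonds in two open fragments of high energy. It reasoned that the step should therefore cost energy overall, and that the transition state should lie toward the product side. The forecaster mistakenly thought that the amino group on C3 would spread out the negative charge growing there, when that group is in fact a π donor that pushes electron density onto C3. It thought that the methyl group on N7 and the amino group on N5 would weaken the ring bonds next to them, so the barrier was expected to stay below what such a fragmentation might otherwise demand.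

How far should each bond be stretched at the top? The forecaster pictured C6 moving easily toward the linear arrangement of its fragment while N7 takes up its double bond to N9, so the forecaster expected N7-C6 to be the more stretched of the two. It reasoned that C3 would keep its tie to N5 for longer, supported by the neighbouring nitrogen lone pairs, and that N5-C3 should be the less stretched one.

Where do the two bonds begin? The calculation gives an N5-C3 distance of 1.39 Å at the reactant end of the path and an N7-C6 distance of 1.39 Å. Where do they stand at the saddle point? According to the calculation, N5-C3 at the transition state, 2.22 Å, is longer than N7-C6, 2.12 Å. The forecast that N7-C6 would be the more stretched of the two does not hold.

A length alone leaves open how much bonding remains. For that question a convention is needed: bond orders are Wiberg bond orders in the IAO basis and charges are IAO charges, at B3LYP-D3(BJ)/def2-SVP. The calculation finds that N5-C3 has made 79% of its change in bond order at the transition state, and that N7-C6 has made 75% of its change in bond order. As for the pair, N5-C3 and N7-C6 are about equally far along at the transition state. What of the bonds that stay in the fragments? The calculation gives N5-C6 with a bond order of 1.69 at the transition state and N7-N9 with a bond order of 1.47. On the shape of the whole path, the path runs in two stages through a single transition state, with no minimum between them.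

Does charge collect on C3? The calculation gives 0.28 e on C3 at the reactant end of the path and then 0.08 e on C3 at the transition state.

Now the energies, and their convention comes with them: unless something else is named, an energy here is an electronic energy at ωB97M-V/def2-TZVP on geometries from B3LYP-D3(BJ)/def2-SVP in the gas phase, and a barrier is counted from the minimum at the reactant end of the path. What does it cost to reach the two fragments? The calculation gives a reaction energy of 75.3 kcal/mol in electronic energy between the minima at the two ends of the path at ωB97M-V/def2-TZVP//B3LYP-D3(BJ)/def2-SVP in the gas phase. How high is the top, and how does the answer depend on the method? The calculation finds that on this one geometry the barrier in electronic energy above the minimum at the reactant end of the path in the gas phase comes to 83.8 kcal/mol at B3LYP-D3(BJ)/def2-SVP, 90.8 kcal/mol at M06-2X/def2-TZVP and 90.7 kcal/mol at ωB97M-V/def2-TZVP.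

Then the verdicts, item by item. On the place of the transition state along the path: the blind forecast that the transition state would be late holds: the transition state is late. On N5-C3: the blind forecast of 2.15 Å for N5-C3 at the transition state came out 0.07 Å too short, which counts as a hit. On N7-C6: the forecast of 2.35 Å for N7-C6 came out 0.23 Å too long. On the barrier: the blind forecast of 38.0 kcal/mol for the barrier in electronic energy above the minimum at the reactant end of the path at ωB97M-V/def2-TZVP//B3LYP-D3(BJ)/def2-SVP in the gas phase came out 52.7 kcal/mol too low.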